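`C[Si](C)(C)/[CH:3]=[CH:5]/[CH:6]=[CH2:4].N#C[C:9]#[CH:1]>>C[Si](C)(C)[C@H:3]1[CH:5]=[CH:6][CH2:4][C:9](C#N)=[CH:1]1`

`Fc1ccc(/[CH:3]=[CH:5]/[CH:6]=[CH2:4])cc1.N#C[C:9]#[CH:1]>>N#C[C:9]1=[CH:1][C@H:3](c2ccc(F)cc2)[CH:5]=[CH:6][CH2:4]1`

Each of the two reactions drawn here, read from left to right, is a Diels-Alder reaction with an alkyne as the dienophile.

Same in both reactions: the alkyne and the four-carbon chain of the diene. The alkyne is a terminal one, with a cyano group on C9 and a hydrogen on C1. The diene chain runs C3, C5, C6, C4, with C5-C3 and C4-C6 drawn double and C6-C5 drawn single between them; C4 is a bare methylene end.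

Two new bonds form in both: C4-C9 and C3-C1. No bond breaks outright. C5-C3 drops to a single bond, C4-C6 drops to a single bond, C6-C5 rises to a double bond, and C9-C1 drops from triple to double.

The one changed group sits on C3, an atom that gains a bond. In the trimethylsilyl member, C3 is bonded to a silicon atom carrying three methyl groups. In the 4-fluorophenyl member, C3 is bonded to a benzene ring, with fluorine on the ring carbon opposite that attachment.

Each product is a six-membered carbon ring made of C3, C5, C6, C4, C9 and C1. Its two double bonds are C6-C5 and C9-C1, with C3 and C4 as the saturated ring atoms between them. C3 is now a stereocentre bearing the changed group and a hydrogen, C4 is a methylene, C9 carries the cyano group, and C1 carries its hydrogen.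

Both members' barriers are counted from the separated molecules; the kind of energy and the medium stay the same throughout: electronic energy, in the gas phase; two barriers that lie 1.0 kcal/mol or less apart count as too close to call; one set of geometries, from B3LYP-D3(BJ)/def2-SVP, serves both levels.

The trimethylsilyl member comes to a barrier of 19.3 kcal/mol at M06-2X/def2-TZVP, the 4-fluorophenyl member to one of 18.5 kcal/mol: 0.8 kcal/mol apart, and so too close to call.

At ωB97M-V/def2-TZVP the calculation gives 19.7 kcal/mol for the trimethylsilyl member and 18.6 kcal/mol for the 4-fluorophenyl member: the two lie 1.1 kcal/mol apart, and the 4-fluorophenyl member has the lower barrier.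

Going from M06-2X/def2-TZVP to ωB97M-V/def2-TZVP, the barrier of the trimethylsilyl member moves by +0.4 kcal/mol, that of the 4-fluorophenyl member by +0.1 kcal/mol; the gap between the two, counted as the 4-fluorophenyl member's barrier less the trimethylsilyl member's, changes from -0.8 kcal/mol to -1.1 kcal/mol, by 0.3 kcal/mol.

Across 248 counted pairs of 278 reactions in this class, a gap moves by 0.2 kcal/mol in the median where a barrier moves by 0.4 kcal/mol (sizes alone), and by 0.4 kcal/mol or less in eight pairs of ten; taken over the 150 pairs whose gap is called at M06-2X/def2-TZVP: the same order at ωB97M-V/def2-TZVP in 142, the other order in none, too close to call in 8; this pair is one of those counted.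

For a further pair of this class, the gap at M06-2X/def2-TZVP stands for the gap at ωB97M-V/def2-TZVP, give or take 0.4 kcal/mol in eight cases of ten; a barrier by itself moves by 0.4 kcal/mol in the median, at least twice as far as a gap (0.2 kcal/mol); what is counted is what the change of level does to a pair's gap, not the error of either level.

Worked on this pair: a move of 0.3 kcal/mol, within the allowance of 0.4 kcal/mol; too close to call at M06-2X/def2-TZVP, the pair's order is called at ωB97M-V/def2-TZVP: the 4-fluorophenyl member has the lower barrier.

How often such an estimate holds was counted on some computed cases of the class; for further cases it may hold less often.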